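Student: Looking at this molecule, which bonds change, and how high is the barrier?

Tutor: Take the groups at the reacting atoms from the drawing: `C/C(CC#N)=[C:2]1\[CH2:8][C:9](=O)[O:5]1>>CC(CC#N)=[C:2]=[CH2:8].O=[C:9]=[O:5]`. As drawn, from left to right, this step is a loss of carbon dioxide from a 4-alkylidene beta-lactone to an allene. The reactant holds a ring of four atoms: C2, C8, C9 and O5. C2 is bonded to O5 and C8 in the ring and doubly bonded to a carbon outside it, and that outer carbon carries a methyl group and a cyanomethyl group. C8 is a methylene group between C2 and C9. C9 is a carbonyl carbon, and its second oxygen is the ring oxygen O5, which closes the ring at C2. Two bonds break: C8-C9 and O5-C2. C8-C2 rises to a double bond, and C9-O5 rises to a double bond. The new molecules are an allene, in which C2 bears two double bonds and C8 is the methylene end, and carbon dioxide, in which C9 bears two double bonds to oxygen.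

Both barriers count from the reactant at its lowest located minimum, at B3LYP-D3(BJ)/def2-SVP in the gas phase, with geometries and harmonic frequencies of that level; in this class one molecule passes through the saddle point. The energy that vibrations keep at absolute zero, the zero-point energy, differs between starting point and saddle point: that difference is added to the electronic barrier. This step has an electronic barrier of 47.1 kcal/mol; with zero-point energy it stands at 44.2 kcal/mol: a correction of -2.9 kcal/mol. The class is counted over 60 steps: their median correction is -3.0 kcal/mol, and four in five of them fall between -3.3 kcal/mol and -2.7 kcal/mol; the step told here lies inside that range. A margin of 0.3 kcal/mol around the electronic barrier less 3.0 kcal/mol took in at least four in five of these steps: keep it for a further step. For this step the median correction gives 44.1 kcal/mol, the computed barrier 44.2 kcal/mol: a gap of 0.1 kcal/mol, inside the margin.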